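`CC/[N:3]=[C:7](\C1OCCO1)[N:8](C)[C:1](C)=O`

An ethyl group sits on N3, a methyl group and an acetyl group sit on N8, and the carbon C7 between these two nitrogens carries a dioxolane ring, as drawn in `CC/[N:3]=[C:7](\C1OCCO1)[N:8](C)[C:1](C)=O>>CC[N:3](/[C:7](C1OCCO1)=[N:8]/C)[C:1](C)=O`. The step drawn here, read from left to right, is a 1,3-shift of an acyl group between the two nitrogens of an amidine. In the reactant `CC/[N:3]=[C:7](\C1OCCO1)[N:8](C)[C:1](C)=O`, N3 is joined to C7 by a double bond and bears the ethyl group as its one other substituent. N8 is joined to C7 by a single bond and has two further neighbours: the methyl carbon and the carbonyl carbon C1. C1 bears a methyl group and a carbonyl oxygen, and both stay on it in this step. C7 bears no hydrogen: its three neighbours are N3, N8 and the ring carbon that stands between the two ring oxygens. That ring has five members, namely two oxygens, two methylene carbons and the carbon attached to C7, and none of its bonds changes. No atom carries a formal charge on either side of the reaction. The changes all lie among the four labelled atoms. The C1-N3 bond forms and the C1-N8 bond breaks. The N8-C7 bond rises to a double bond, and the C7-N3 bond drops to a single bond. C7 stays bonded to both nitrogens and to the ring. The product `CC[N:3]([C:1](C)=O)/[C:7](=[N:8]/C)C1OCCO1` is an isomer of the reactant: N3 now bears the acetyl group beside the ethyl group, and N8 bears the methyl group as its one substituent beside its double bond to C7.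

Electronic energies in the gas phase, barriers from the reactant at its lowest located minimum; both levels on geometries from B3LYP-D3(BJ)/def2-SVP. The barrier of this step: 33.1 kcal/mol at M06-2X/def2-TZVP; 31.2 kcal/mol at ωB97M-V/def2-TZVP; the move, -1.9 kcal/mol. In its class, 51 steps computed alike, the same change comes to -1.7 kcal/mol in the median and to between -2.0 kcal/mol and -1.3 kcal/mol in eight of ten: this step lies inside that span. Add the class's median to a barrier at M06-2X/def2-TZVP: in eight of ten or more of these steps the sum lay within 0.4 kcal/mol of the barrier at ωB97M-V/def2-TZVP; on a next step of the class allow for as much. This step's own sum, 31.4 kcal/mol, misses its barrier at ωB97M-V/def2-TZVP by 0.2 kcal/mol: within the allowance; with nothing added the two barriers lie 1.9 kcal/mol apart; this step is itself among the 51 steps counted.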